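Two paths leave the same starting structure, `CC(C)CC1=C[C@@H](C)C(=O)C1`, and a careful reader first asks what exactly separates them. The structure is a ring of five atoms with a carbonyl group, one double bond, a methyl group and an isobutyl group. With labels it reads `CC(C)C[C:3]1=[CH:1][C@@H:7](C)[C:8](=[O:5])[CH2:4]1`. The ring runs C3, C1, C7, C8, C4 and back to C3. C3 bears the isobutyl group, C7 bears the methyl group, and C8 is the carbonyl carbon, double-bonded to O5.

What has to happen to these atoms? C7-C8 breaks and C4-C8 breaks, and C8 leaves with O5 as carbon monoxide, `[C-]#[O+]`. C7-C1 rises to a double bond, C3-C4 rises to a double bond, C8-O5 rises to a triple bond, and C1-C3 drops to a single bond. The whole change, for one path, is `CC(C)C[C:3]1=[CH:1][C@@H:7](C)[C:8](=[O:5])[CH2:4]1>>CC(C)C[C:3](/[CH:1]=[CH:7]\C)=[CH2:4].[C-:8]#[O+:5]`. Does that list differ between the paths? Both carry the same list, and the isobutyl and methyl groups stay where they are on both.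

The difference lies in the name of the new alkene. The Z-alkene path ends in `[CH2:4]=[C:3](/[CH:1]=[CH:7]\C)CC(C)C`, the E-alkene path in `[CH2:4]=[C:3](/[CH:1]=[CH:7]/C)CC(C)C`. In the Z-alkene, the methyl group on C7 and the atom C3 on C1 stand on the same side of the new double bond. In the E-alkene they stand on opposite sides.

Three things stay open. How far have the breaking bonds come at each transition state? How high is each barrier above the shared reactant? And what, if anything, tells the two transition states apart?

Any statement on bond change needs a convention: the charges are IAO charges and the bond orders are of Wiberg's kind, in the IAO basis, at B3LYP-D3(BJ)/def2-SVP. Take the Z-alkene path and ask about the bond at the methylene end: C4-C8 has covered 61% of the way to its product bond order at the Z-alkene transition state. Now the E-alkene path and the same bond: C4-C8 has covered 56% of the way to its product bond order at the E-alkene transition state. One bond leaves its partner open. On the E-alkene path the calculation sets the two breaking bonds side by side: C7-C8 and C4-C8 are about equally far along at the E-alkene transition state. And where on the way from reactant to products do the saddle points stand? The transition state is central in both paths.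

None of this gives a height yet, and a height needs a common zero. The level is ωB97M-V/def2-TZVP//B3LYP-D3(BJ)/def2-SVP in the gas phase and the energies are given in electronic energy, unless something else is named; a barrier is counted from the reactant at its lowest located minimum. Both paths start from the one reactant, and the calculation finds that going from the Z-alkene path to the E-alkene path lowers the barrier in electronic energy above the reactant at its lowest located minimum at ωB97M-V/def2-TZVP//B3LYP-D3(BJ)/def2-SVP in the gas phase by 5.3 kcal/mol, from 60.5 kcal/mol to 55.2 kcal/mol. On that count, the E-alkene path is favoured over the Z-alkene path, of the paths computed.

What tells the two transition states apart? The list of shared features comes first: the two paths are about the same in the share of its change in bond order that C7-C8 has made, the charge on C7, the charge on C4 and the charge on C8, all at the transition state. The two sides of each reaction are the next thing to ask about, with carbon monoxide on both and a different alkene in each: the reaction energy in electronic energy between the separate, relaxed molecules of the two sides at ωB97M-V/def2-TZVP//B3LYP-D3(BJ)/def2-SVP in the gas phase on the E-alkene path, 24.4 kcal/mol, is lower than that on the Z-alkene path, 26.7 kcal/mol.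

One check remains for a sceptic: how does the comparison of barriers look at the level used for the geometries? In the calculation, the barrier in electronic energy above the reactant at its lowest located minimum at B3LYP-D3(BJ)/def2-SVP in the gas phase on the Z-alkene path, 57.3 kcal/mol, is higher than that on the E-alkene path, 52.5 kcal/mol.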